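Which bonds have to be made and broken, atom by labelled atom, in `COC(OC)OC(=O)[N:3]=[S@:9](C)[CH2:8][CH3:7]>>[CH2:7]=[CH2:8].COC(OC)OC(=O)[NH:3][S:9]C`? As drawn, from left to right, this step is a syn elimination of a sulfilimine over five centres, the nitrogen taking the beta hydrogen, giving an alkene and a sulfenamide. You make one new bond to hydrogen, H7-N3, and you break two, H7-C7 and C8-S9. What is the reactant? It is a single molecule, `[CH3:7][CH2:8][S@@:9](C)=[N:3]C(=O)OC(OC)OC`, with a sulfur-nitrogen double bond as drawn. On S9 you find an ethyl group, attached through C8, and a methyl group, and S9 is drawn as a stereocentre. C7 is the methyl end of that ethyl group, and H7 is one of its three hydrogens. What sits on N3 besides the sulfur? A carbonyl carbon, and that carbonyl carries an oxygen leading on to a carbon with two methoxy groups. Now turn to the product side: how many molecules do you count there? Two. One is `[CH2:7]=[CH2:8]`, ethene, made of C7 and C8 alone, and C7-C8 rises to a double bond. The other is `COC(OC)OC(=O)[NH:3][S:9]C`, the sulfenamide. Where has H7 gone? You find it on N3, which now carries a hydrogen beside its carbonyl carbon. The sulfur-nitrogen link is drawn single in this molecule, and its sulfur is no longer a stereocentre.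

Throughout this class one molecule becomes two; the two reaction energies told here are taken between the separate, relaxed molecules of the two sides, as the product side's energy less the reactant side's; a single level serves throughout, B3LYP-D3(BJ)/def2-SVP in the gas phase, for geometries and harmonic frequencies too. This step's reaction energy: -5.0 kcal/mol in electronic energy, -7.3 kcal/mol with zero-point energy; the correction is -2.3 kcal/mol. The correction is a change in zero-point energy, the energy that every vibration keeps even at absolute zero: where one molecule splits, some of its vibrations turn into translation and rotation of the two parts, which takes from the product side's zero-point energy. Class aside, over 8,900 computed steps in which one molecule becomes two, none larger than 27 non-hydrogen atoms, the median of the corrections is -3.7 kcal/mol and four in five fall between -5.0 kcal/mol and -2.4 kcal/mol; where no class is known, the rule by the count of molecules serves: take 3.7 kcal/mol off the electronic reaction energy and keep a margin of 1.3 kcal/mol. -2.6 kcal/mol is the median correction of 95 counted steps of this one class; four in five of them lie from -3.0 kcal/mol to -2.3 kcal/mol; this step lies at the upper end of that range. For a further step of the class: take 2.6 kcal/mol off its electronic reaction energy to obtain the one with zero-point energy; margin 0.4 kcal/mol (how far that range reaches from its median: at least four in five of the counted steps stay within that margin); the two margins come from how far the corrections scatter; the error of the level itself is in neither. On this step the rule by the count of molecules gives -8.7 kcal/mol against -7.3 kcal/mol computed: 1.4 kcal/mol apart, outside the count's margin of 1.3 kcal/mol. With the class's median instead, -5.0 kcal/mol less 2.6 kcal/mol makes -7.6 kcal/mol, 0.3 kcal/mol away from the computed -7.3 kcal/mol, inside the class's margin of 0.4 kcal/mol; the nearer estimate is the class's.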